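`C[Si:1](C)(C)[C:8](c1ccc(C(F)(F)F)cc1)=[O:2]`

The bond to make is Si1-O2 and the bond to break is Si1-C8, in the reaction `C[Si:1](C)(C)[C:8](c1ccc(C(F)(F)F)cc1)=[O:2]>>C[Si:1](C)(C)[O:2][C:8]c1ccc(C(F)(F)F)cc1`. The step drawn here, read from left to right, is a 1,2-shift of silicon from carbon to oxygen in an acylsilane.

Start with the reactant, `C[Si:1](C)(C)[C:8](=[O:2])c1ccc(C(F)(F)F)cc1`, where one side of a carbonyl group is a silicon atom and the other side is a benzene ring. C8 is the carbonyl carbon, and it has three neighbours: O2 by a double bond, Si1 by a single bond, and a ring carbon by a single bond. Si1 is bonded to four carbons, namely C8 and three methyl groups. O2 is a terminal oxygen, bonded to C8 alone. The benzene ring is a six-membered ring of carbons with two substituents, set opposite each other across the ring, and the second of these is a trifluoromethyl group. Both sides of the reaction hold the same atoms, with one molecule on each side, and neither structure carries a formal charge.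

Between the two structures, Si1-C8 breaks, Si1-O2 forms, and C8-O2 drops to a single bond. The three methyl groups stay on Si1, the benzene ring stays on C8, and the trifluoromethyl group stays where it is on the ring. What is new in the product, `C[Si:1](C)(C)[O:2][C:8]c1ccc(C(F)(F)F)cc1`, is the Si1-O2 bond: O2 now bears Si1 and C8, and C8 bears just O2 and the benzene ring, which makes it a carbene carbon with two bonds and no hydrogen.

On geometries from B3LYP-D3(BJ)/def2-SVP throughout: electronic energies in the gas phase, with barriers from the reactant at its lowest located minimum. 35.8 kcal/mol at B3LYP-D3(BJ)/def2-SVP, 32.6 kcal/mol at B3LYP-D3(BJ)/def2-TZVP: this step's barrier moves by -3.2 kcal/mol between the two. For that change the class's median is -3.6 kcal/mol over 41 steps computed alike; eight of ten lie between -3.9 kcal/mol and -3.2 kcal/mol; this step lies at the upper edge of that span. In eight of ten or more of these steps the class's median, added to the barrier at B3LYP-D3(BJ)/def2-SVP, gave the barrier at B3LYP-D3(BJ)/def2-TZVP to within 0.4 kcal/mol: on a next step of the class computed alike allow for that much. This step's own sum, 32.2 kcal/mol, misses its barrier at B3LYP-D3(BJ)/def2-TZVP by 0.4 kcal/mol: within the allowance; with nothing added the two barriers lie 3.2 kcal/mol apart; this step is itself among the 41 steps counted.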